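Which groups sit on the reacting atoms, and which sit next to them? The drawings settle that much. The methyl member is drawn as `C[C:3]([CH:1]=[CH2:8])=[CH2:5].c1cc(C[CH:2]=[O:9])co1>>C[C:3]1=[CH:1][CH2:8][C@H:2](Cc2ccoc2)[O:9][CH2:5]1`. The methylsulfonyl member is drawn as `CS(=O)(=O)[C:3]([CH:1]=[CH2:8])=[CH2:5].c1cc(C[CH:2]=[O:9])co1>>CS(=O)(=O)[C:3]1=[CH:1][CH2:8][C@@H:2](Cc2ccoc2)[O:9][CH2:5]1`. In both, C8-C2 forms and C5-O9 forms, and the new ring of the product as drawn holds six atoms, O9 among them. C8 and C5 are the two methylene ends of the diene, and C2 is the aldehyde carbon, which carries a methylene link to a furan ring. In the same step C1-C3 rises to a double bond. C8-C1 drops to a single bond, C3-C5 drops to a single bond, and C2-O9 drops to a single bond.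

What, then, is the one change? Only the group on C3: a methyl group in one member, a methylsulfonyl group in the other. C3 is an end of neither new bond. It is bonded directly to C5, the end that takes O9, and C1 stands between it and C8.

What should that change do to the reaction? From the structures the forecaster reasoned that electrons would flow from the diene into the aldehyde carbonyl. It thought a methyl group would enrich the diene and a methylsulfonyl group would drain it. It expected a drained diene to be less able to push into C2. It expected an aliphatic aldehyde to be too moderate an acceptor to make up for that. It concluded that the methyl member would have the lower barrier. It also guessed the size of the gap between the two barriers.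

Energies are given in electronic energy at ωB97M-V/def2-TZVP//B3LYP-D3(BJ)/def2-SVP in the gas phase and a barrier is counted from the separated molecules, unless something else is named. Each member's transition state is the exo one; the endo paths are not compared here. The blind forecast that the methyl member would have the lower barrier does not hold: the barrier in electronic energy above the separated molecules at ωB97M-V/def2-TZVP//B3LYP-D3(BJ)/def2-SVP in the gas phase for the methyl member, 26.9 kcal/mol, is higher than that for the methylsulfonyl member, 21.0 kcal/mol. On the size of the gap, the blind forecast of 4.0 kcal/mol for the gap by which the methyl member would lie below the other, both barriers taken in electronic energy above the separated molecules at ωB97M-V/def2-TZVP//B3LYP-D3(BJ)/def2-SVP in the gas phase, came out 9.9 kcal/mol too large. Taken from the methyl member to the methylsulfonyl member, the barrier in electronic energy above the separated molecules at ωB97M-V/def2-TZVP//B3LYP-D3(BJ)/def2-SVP in the gas phase of the methylsulfonyl member lies 5.9 kcal/mol below that of the methyl member.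

What do the two transition states look like? Bond orders are Wiberg bond orders in the IAO basis, at B3LYP-D3(BJ)/def2-SVP. The changed group stands on C3, next to C5. The bond to ask about is C5-O9, and then C8-C2. How far has each come in the methyl member, and how far in the methylsulfonyl member? The two members are about the same in the mean share of their change in bond order that the two forming bonds have made, the share of its change in bond order that C8-C2 has made and the share of its change in bond order that C5-O9 has made, all at the transition state.

What of the balance between the two forming bonds? The synchronicity at the transition state of the methyl member, 0.85, is smaller than that at the transition state of the methylsulfonyl member, 0.93. Where on the path does each saddle point stand? The transition state is central in both members.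

And where does each reaction end? In both products the group still stands on C3, now double-bonded to C1. The reaction energy in electronic energy between the separate, relaxed molecules of the two sides at ωB97M-V/def2-TZVP//B3LYP-D3(BJ)/def2-SVP in the gas phase for the methylsulfonyl member, -30.6 kcal/mol, is lower than that for the methyl member, -28.2 kcal/mol.

A sceptic still asks how much hangs on the method behind the energies. For the level that supplied the geometries, the barrier in electronic energy above the separated molecules at B3LYP-D3(BJ)/def2-SVP in the gas phase for the methylsulfonyl member, 16.1 kcal/mol, is lower than that for the methyl member, 21.0 kcal/mol.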